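Which groups sit on or next to the reacting atoms in `COC(=O)[c:3]1c(=O)o[cH:5][cH:2][cH:9]1.C1[CH:4]=[CH:7]1>>COC(=O)[C@@:3]12C(=O)O[C@@H:5]([CH:2]=[CH:9]1)[C@H:7]1C[C@@H:4]21`?

As drawn, from left to right, this step is a Diels-Alder reaction of a 2-pyrone with an alkene.

On the left stands the pyrone `COC(=O)[c:3]1[cH:9][cH:2][cH:5]oc1=O`, a six-membered ring with one ring oxygen and one ring carbonyl group. C3 carries the methyl ester group and is bonded to the ring carbonyl carbon. C5, at the opposite end of the diene, carries one hydrogen and is bonded to the ring oxygen. Its partner is cyclopropene, `[CH:7]1=[CH:4]C1`, a three-membered ring with one methylene carbon. C4 and C7, the two carbons of its double bond, each carry one hydrogen.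

Which bonds are new on the product side? C3-C4 forms, and C5-C7 forms.

Which bonds of the left side are gone as drawn? C3-C9 drops to a single bond, C2-C5 drops to a single bond, and C4-C7 drops to a single bond. C9-C2 rises to a double bond.

What stands at the reacting atoms in the product `COC(=O)[C@:3]12[CH:9]=[CH:2][C@H:5](OC1=O)[C@H:7]1C[C@H:4]12`? This molecule is a bridged lactone, with the ring carbonyl group and ring oxygen spanning C3 and C5. C3 has four carbon neighbours: the ester carbon, the ring carbonyl carbon, C9 and C4. C5 has a hydrogen, the ring oxygen, C2 and C7. C4 and C7 belong to a cyclopropane ring.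

The two levels differ in how the energy is computed, not in the structures: the geometries are those of B3LYP-D3(BJ)/def2-SVP; each reaction energy is taken between the separate, relaxed molecules of the two sides; the energies are electronic, in the gas phase. From B3LYP-D3(BJ)/def2-SVP to ωB97M-V/def2-TZVP this step's reaction energy goes from -50.0 kcal/mol to -55.8 kcal/mol; the shift is -5.8 kcal/mol. Within the class, over 317 counted steps, shifts run from -6.4 kcal/mol to -4.2 kcal/mol in eight cases of ten, with a median of -5.2 kcal/mol; this step, one of those counted, lies inside that span. Given a further step of the class, its reaction energy at B3LYP-D3(BJ)/def2-SVP less 5.2 kcal/mol stands for the one at ωB97M-V/def2-TZVP, with a margin of 1.2 kcal/mol, as far as that span reaches from the median; the margin is on the shift between the two levels alone, not on how accurate either level is. Worked on this step, -50.0 kcal/mol less 5.2 kcal/mol makes -55.2 kcal/mol; at ωB97M-V/def2-TZVP the calculation gives -55.8 kcal/mol, 0.6 kcal/mol away, inside the margin.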